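`Fc1ccc([C@@H:2]([C:8]#[CH:1])[O:4][CH:7]=[CH2:9])cc1`

The bonds to be made and broken, C9-C1 and O4-C2, can be read from the drawn reaction: `Fc1ccc([C@@H:2]([C:8]#[CH:1])[O:4][CH:7]=[CH2:9])cc1>>Fc1ccc([CH:2]=[C:8]=[CH:1][CH2:9][CH:7]=[O:4])cc1`. As drawn, from left to right, this step is a propargyl Claisen-type [3,3]-sigmatropic rearrangement to an allene. The reactant `[CH:1]#[C:8][C@@H:2]([O:4][CH:7]=[CH2:9])c1ccc(F)cc1` is a secondary propargylic vinyl ether. Its carbon C2 is a stereocentre and bears four different substituents: a hydrogen, a para-fluorophenyl ring, the ethynyl group through C8, and the ether oxygen O4. The ethynyl group is terminal: C8 bears no hydrogen and is joined by a triple bond to C1, which carries the one alkyne hydrogen. O4 links C2 to the vinyl group, in which C7 bears one hydrogen and C9 is a methylene end. Read along the skeleton, C1, C8, C2, O4, C7 and C9 make an open chain of six atoms, and the two ends of that chain, C1 and C9, are the atoms that have to bond. C9-C1 forms between the alkyne terminus and the vinyl methylene end. O4-C2 breaks, which separates the oxygen from the carbon bearing the aryl ring. C7-O4 rises to a double bond, and C9-C7 drops to a single bond. C2-C8 rises to a double bond, and C8-C1, triple in the reactant, is a double bond in the product. At the saddle point the reacting atoms form a ring of six atoms. The product `[O:4]=[CH:7][CH2:9][CH:1]=[C:8]=[CH:2]c1ccc(F)cc1` is an aldehyde with its carbonyl group at C7, and C9 is now a methylene link between that carbonyl carbon and the new allene, whose aryl end is C2. As drawn, the product carries no stereo mark. Geometries from B3LYP-D3(BJ)/def2-SVP; on them electronic energies in the gas phase, barriers from the reactant at its lowest located minimum. The barrier of this step: 23.6 kcal/mol at B3LYP-D3(BJ)/def2-SVP; 30.0 kcal/mol at ωB97M-V/def2-TZVP; the move, +6.4 kcal/mol. Of its class 112 steps are computed alike: for them that move has a median of +4.7 kcal/mol, and eight of ten lie between +4.0 kcal/mol and +6.5 kcal/mol: this step lies inside that span. The barrier at B3LYP-D3(BJ)/def2-SVP with the class's median added came within 1.8 kcal/mol of the barrier at ωB97M-V/def2-TZVP in eight of ten or more of these steps: allow for as much on a next step of the class. For this step too the sum came within the allowance: 28.3 kcal/mol, 1.7 kcal/mol from its barrier at ωB97M-V/def2-TZVP; with nothing added the two barriers lie 6.4 kcal/mol apart; this step is one of the 112 steps counted.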